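Bonds to make and break, read off `COC(=O)[C:2]1=[C:6](c2ccccn2)[O:3][C:8](=[O:7])[C:9]1=[O:1]>>COC(=O)[C:2]([C:6](c1ccccn1)=[O:3])=[C:9]=[O:1].[C-:8]#[O+:7]`: O3-C8 and C8-C9 break, and no bond forms between two atoms that were apart on the left.

As drawn, from left to right, this step is a loss of carbon monoxide from a furan-2,3-dione to an alpha-oxoketene.

Left side, one molecule. It is a five-membered ring of four carbons and one oxygen. Going round it: C2 is double-bonded to C6, C6 is singly bonded to the ring oxygen O3, and O3 is singly bonded to the carbonyl carbon C8, which bears O7. C8 is singly bonded to another carbonyl carbon, C9, which bears O1, and C9 is singly bonded to C2. C2 carries the methyl ester group, joined through its carbonyl carbon. C6 carries a pyridine ring, joined through the ring carbon next to the nitrogen. C8 has no partners beyond O3, O7 and C9, and no hydrogen sits on any ring atom.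

Right side, two molecules. Carbon monoxide is just C8 and O7, drawn with a triple bond, a formal minus charge on C8 and a formal plus charge on O7. The other product is an open chain. O3-C6 rises to a double bond, making C6 a ketone carbon between C2 and the pyridine ring. C2-C6 drops to a single bond. C9-C2 rises to a double bond, and C9 now stands between C2 and O1 as the central carbon of the ketene unit, double-bonded to both.

A reaction energy is the difference between the separate, relaxed molecules of the two sides; both levels are run on one set of geometries, from B3LYP-D3(BJ)/def2-SVP; the comparison is of electronic energies in the gas phase.

This step's reaction energy reads 15.8 kcal/mol at B3LYP/def2-SVP and 19.0 kcal/mol at B3LYP-D3(BJ)/def2-SVP: a shift of +3.2 kcal/mol.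

Among the 350 steps counted for this class, the shift has its median at +3.0 kcal/mol; +2.6 kcal/mol to +3.2 kcal/mol holds eight of ten; among those counted, this step lies at the upper end of that span.

With a further step of this class in hand, its reaction energy at B3LYP/def2-SVP plus 3.0 kcal/mol stands for the one at B3LYP-D3(BJ)/def2-SVP, with a margin of 0.4 kcal/mol, that span's farthest reach from its median; that margin is on the change of level alone.

Applied to this step, the rule turns 15.8 kcal/mol into 18.8 kcal/mol (plus 3.0 kcal/mol), against 19.0 kcal/mol at B3LYP-D3(BJ)/def2-SVP; the two values lie 0.2 kcal/mol apart, inside the margin. On the same geometries the more reliable ωB97M-V/def2-TZVP gives this step a reaction energy of +11.0 kcal/mol.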